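In `C/[C:8]([C:2](=O)[CH2:3]N)=[CH:1]\N>>C[C:8](=[C:2]=O)[CH:1](N)[CH2:3]N`, the bond to be made is C3-C1 and the bond to be broken is C3-C2. The bonds that change in this step: a carbon-carbon bond forms, a carbon-carbon bond breaks, a carbon-carbon single bond becomes a double bond and a carbon-carbon double bond becomes a single bond; the members of its class, steps that start from one molecule, drawn from two public data sets and recomputed here, share this pattern. Membership goes by the changing bonds and by which of them share an atom, not by what else the molecule bears; the largest member has 10 non-hydrogen atoms.

What is the starting molecule? It is an open-chain ketone, `C/[C:8](=[CH:1]\N)[C:2](=O)[CH2:3]N`. The carbonyl carbon C2 carries the oxygen and is bonded to two further carbons, C3 and C8. C3 is a methylene carbon bearing an amino group. C8 bears a methyl group and is joined by a double bond to C1, which bears one hydrogen and an amino group. The reacting atoms make up one chain of four carbons, with C3 and C1 at its ends.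

What changes at these atoms? C3-C2 breaks and C3-C1 forms in the same step. C2-C8 rises to a double bond, and C8-C1 drops to a single bond. At the saddle point the reacting atoms C3, C2, C8 and C1 form a ring of four atoms.

What is new in the product? `C[C:8](=[C:2]=O)[CH:1](N)[CH2:3]N` is a ketene: C2 now bears two double bonds, one to the oxygen and one to C8. C1 now bears C3 beside its hydrogen and amino group, all by single bonds.

One level throughout, B3LYP-D3(BJ)/def2-SVP, gas phase, geometries and harmonic frequencies included; in this class one molecule passes through the saddle point; each barrier is taken from the minimum at the reactant end of the path. To the electronic barrier is added the change in zero-point energy, the energy that a molecule's vibrations keep even at absolute zero. With zero-point energy the barrier of this step reads 69.1 kcal/mol, in electronic energy 71.3 kcal/mol: they differ by the correction, -2.2 kcal/mol. Counted over 812 of the class's steps, the correction has a median of -2.6 kcal/mol; the middle four fifths reach from -3.5 kcal/mol to -1.4 kcal/mol; the step told here lies inside that range. A margin of 1.2 kcal/mol around the electronic barrier less 2.6 kcal/mol took in at least four in five of these steps: keep it for a further step. Here: 68.7 kcal/mol with the median correction, 69.1 kcal/mol by the calculation: 0.4 kcal/mol apart, inside the margin.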